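Look at the open chain `C[C:4](=[C:8]=N)/[C:2](C)=[CH:6]\C` and ask which groups sit on the reacting atoms. C6 is a chain end that carries one hydrogen and one methyl group. C2 and C4, the two inner carbons, carry a methyl group each. C8 is the other end: it is doubly bonded to C4 on one side and to a nitrogen bearing one hydrogen on the other. In the product `[H]/N=[C:8]1\[C:4](C)=[C:2](C)[CH:6]1C` these four carbons make up a four-membered ring, and the nitrogen stands outside it, still doubly bonded to C8.

Which bonds must change? C6-C8 forms, and that new bond closes the ring. C4-C8 drops to a single bond. C4-C2 rises to a double bond. C2-C6 drops to a single bond. Nothing is broken outright.

What would you expect from the drawing alone? The forecaster reasoned that a ring closure in which no bond breaks should be one continuous event. It pictured the new bond and the shift of the double bonds developing side by side, so it expected no intermediate. For the height of the climb, the forecaster argued that the carbon at C8 should be a rather reluctant partner for closure. It thought that the four-membered ring would cost energy, while the methyl groups would press on open form and ring alike. The forecaster judged that the two sides of the reaction should differ little in energy, so the top of the path was expected about midway.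

Now walk the path with me. Two conventions are needed on the way: the level is B3LYP-D3(BJ)/def2-SVP in the gas phase and the energies are given in electronic energy, unless something else is named; a barrier is counted from the minimum at the reactant end of the path; and bond orders are Wiberg bond orders in the IAO basis.

Where do the two chain ends stand at the start of the stretch? The calculation finds that 3% into the stretch of the path in which the bonds change, the electronic energy at B3LYP-D3(BJ)/def2-SVP in the gas phase stands at 16.7 kcal/mol above the minimum at the reactant end of the path; C6-C8 is 2.54 Å long (bond order 0.10).

Keep your eye on the same pair of atoms and move on past the top. There the calculation finds that 75% into that stretch the energy stands at 22.6 kcal/mol; C6-C8 is 1.87 Å long (bond order 0.74).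

Where is the top itself? By the calculation, the transition state lies at 48% of the stretch of the path in which the bonds change. On its position: the blind forecast that the transition state would be central holds: judged by how far the bond changes have come, the transition state is central.

Does the path pause anywhere between the ends? On its shape: the forecast that the path would run in one stage holds: the path has a single stage.

How high is the top? The calculation gives a barrier of 33.4 kcal/mol in electronic energy above the minimum at the reactant end of the path at B3LYP-D3(BJ)/def2-SVP in the gas phase. On the same geometries, the second method gives a barrier of 35.2 kcal/mol in electronic energy above the minimum at the reactant end of the path at ωB97M-V/def2-TZVP//B3LYP-D3(BJ)/def2-SVP in the gas phase. On the height: the blind forecast of 28.0 kcal/mol for the barrier in electronic energy above the minimum at the reactant end of the path at B3LYP-D3(BJ)/def2-SVP in the gas phase came out 5.4 kcal/mol too low.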